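The cyclobutyl member: `C[N+:7]([CH-:9][C:4](C1CCC1)=[CH2:8])=[CH2:2]>>C[N:7]1[CH:9]=[C:4](C2CCC2)[CH2:8][CH2:2]1`. The trimethylsilyl member: `C[Si](C)(C)[C:4](=[CH2:8])[CH-:9][N+:7](C)=[CH2:2]>>C[Si](C)(C)[C:4]1=[CH:9][N:7](C)[CH2:2][CH2:8]1`.

One class holds both reactions shown: taken from left to right as drawn, either one is a 1,5-electrocyclisation of a C-vinyl azomethine ylide.

The cyclobutyl member carries a cyclobutyl group on C4 where the trimethylsilyl member carries a trimethylsilyl group. On the left-hand side of each reaction stands an open-chain ylide. Its N7 bears the formal positive charge and a double bond to the methylene carbon C2, and N7 is also joined to C9, a CH carbon with the formal negative charge. C9 is bonded to C4, which holds the methylene carbon C8 by a double bond. On the right-hand side of each reaction stands a neutral molecule with a five-membered ring. The right-hand side has one bond that the left-hand side lacks: C2-C8 forms and closes the ring through N7, C9, C4, C8 and C2. N7-C2 drops to a single bond, C4-C8 drops to a single bond, and C9-C4 rises to a double bond. No connection between two atoms is lost. C4 is an atom whose bonds change, so on each side the varied group sits on such an atom, and C4 stands next to C8, one end of the new bond.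

Neither the kind of energy nor the medium changes: each number is an electronic reaction energy in the gas phase; either member's reaction energy is a difference between the reactant and the product, each at its lowest located minimum: right-hand side less left-hand side; at neither level is a structure relaxed again: reactants and products stand as optimised at B3LYP-D3(BJ)/def2-SVP; reaction energies are ranked with their signs, the more negative being the lower, and not ranked at 1.0 kcal/mol or less apart.

The reaction energies at B3LYP/def2-SVP are -39.9 kcal/mol (the cyclobutyl member) and -42.9 kcal/mol (the trimethylsilyl member): a difference of 3.0 kcal/mol, and the trimethylsilyl member lies lower.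

For the reaction energy at B3LYP-D3(BJ)/def2-SVP the calculation returns -39.6 kcal/mol for the cyclobutyl member and -42.4 kcal/mol for the trimethylsilyl member: the trimethylsilyl member is lower in reaction energy by 2.8 kcal/mol.

Subtracting the cyclobutyl member's reaction energy from the trimethylsilyl member's gives the energy of a formal exchange: the trimethylsilyl member's reaction forwards, the cyclobutyl member's backwards.

The shifts from B3LYP/def2-SVP to B3LYP-D3(BJ)/def2-SVP are +0.3 kcal/mol (the cyclobutyl member) and +0.5 kcal/mol (the trimethylsilyl member): the difference goes from -3.0 kcal/mol to -2.8 kcal/mol, a change of 0.2 kcal/mol.

For this class the count runs over 122 pairs, which draw on 78 reactions: the median sizes are 0.6 kcal/mol for the shift of a reaction energy and 0.2 kcal/mol for the change of a difference; in eight pairs out of ten the change stays at 0.7 kcal/mol or less; for the 107 pairs that can be ranked at B3LYP/def2-SVP, the ranking at B3LYP-D3(BJ)/def2-SVP is the same in 105, reversed in none and too close to call in 2; this pair is part of that count.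

For one more pair from the class, estimate the difference at B3LYP-D3(BJ)/def2-SVP by the one at B3LYP/def2-SVP; eight times out of ten the two lie within 0.7 kcal/mol; the lower member stays the lower in 105 of 107 pairs that can be ranked; one reaction energy alone shifts by 0.6 kcal/mol in the median, at least double the 0.2 kcal/mol of a difference; the accuracy of either level is not what these counts test.

In this pair the difference changes by 0.2 kcal/mol, within the rule's 0.7 kcal/mol; the trimethylsilyl member stays the lower member, at B3LYP/def2-SVP and at B3LYP-D3(BJ)/def2-SVP.

How often such an estimate holds was counted on some computed cases of the class; for further cases it may hold less often.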